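`CC(C)(C)[N:9]=[N+:3]=[N-:1].C1[CH:4]=[CH:2]1>>CC(C)(C)[N:9]1[N:3]=[N:1][C@@H:2]2C[C@H:4]12`

`O=[N+]([O-])c1ccc([N:9]=[N+:3]=[N-:1])cc1.C1[CH:4]=[CH:2]1>>O=[N+]([O-])c1ccc([N:9]2[N:3]=[N:1][C@H:2]3C[C@@H:4]23)cc1`

Taken from left to right as drawn, the one reaction is a 1,3-dipolar cycloaddition of an azide to an alkene and so is the other.

In both the tert-butyl member and the 4-nitrophenyl member the alkene on the left-hand side is `[CH:2]1=[CH:4]C1`, a three-membered carbon ring with the double bond C4-C2 and one methylene carbon joined to both C4 and C2. The azide beside it is in each case a chain of three nitrogens, N9, N3 and N1, with a formal positive charge on N3 and a formal negative charge on N1: `CC(C)(C)[N:9]=[N+:3]=[N-:1]` in the tert-butyl member, `[N-:1]=[N+:3]=[N:9]c1ccc([N+](=O)[O-])cc1` in the 4-nitrophenyl member. The right-hand side of each reaction is one molecule, `CC(C)(C)[N:9]1[N:3]=[N:1][C@@H:2]2C[C@@H:4]21` and `O=[N+]([O-])c1ccc([N:9]2[N:3]=[N:1][C@H:2]3C[C@H:4]32)cc1` in the same order. Its new bonds are N9-C4 and N1-C2, and they close a five-membered ring of N9, N3, N1, C2 and C4, which shares the C4-C2 edge with the three-membered ring. The formal charges are gone from this bicyclic skeleton. N9-N3 drops to a single bond, and C4-C2 drops to a single bond. No pair of atoms bonded on the left-hand side is parted on the right-hand side. The one group that is changed is the substituent on N9, an atom whose bonds change. In the tert-butyl member a quaternary carbon carrying three methyl groups is bonded to N9; in the 4-nitrophenyl member it is a benzene ring carbon, and the nitro group stands on the ring carbon opposite, three ring bonds away. On the right-hand side the group keeps its place on N9, now an atom of the five-membered ring, bonded to N3 and C4.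

Lower means further towards the negative; at 1.0 kcal/mol or less apart, two reaction energies are too close to call; both reaction energies are defined alike: the difference between the separate, relaxed molecules of the two sides, with the left-hand side subtracted; only the level changes; the reaction energies stay electronic and in the gas phase; the structures of reactants and products were optimised once, at B3LYP-D3(BJ)/def2-SVP, and both levels use them.

At B3LYP-D3(BJ)/def2-SVP, -52.2 kcal/mol is computed as the reaction energy of the tert-butyl member, -55.3 kcal/mol as that of the 4-nitrophenyl member; the two differ by 3.1 kcal/mol, with the 4-nitrophenyl member the lower.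

Taken at ωB97M-V/def2-TZVP, the reaction energy is -54.9 kcal/mol in the tert-butyl member's case and -57.7 kcal/mol in the 4-nitrophenyl member's: the 4-nitrophenyl member is lower in reaction energy by 2.8 kcal/mol.

Run the 4-nitrophenyl member's reaction forwards and the tert-butyl member's backwards, on paper: the energy of that exchange is the 4-nitrophenyl member's reaction energy less the tert-butyl member's.

As the level changes, the tert-butyl member's reaction energy shifts by -2.7 kcal/mol, the 4-nitrophenyl member's by -2.4 kcal/mol; the difference was -3.1 kcal/mol and becomes -2.8 kcal/mol: a change of 0.3 kcal/mol.

For 490 pairs from 505 reactions of the class, one reaction energy shifts by 2.9 kcal/mol and a pair's difference by 0.4 kcal/mol (median sizes); in eight pairs out of ten the difference changes by 0.9 kcal/mol at most; a lower member is named at B3LYP-D3(BJ)/def2-SVP in 350 pairs; at ωB97M-V/def2-TZVP that member stays lower in 297, gives way in 3, and the call is too close in 50; this pair is part of that count.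

If the pair is a new one of this class, the difference at ωB97M-V/def2-TZVP can be put equal to the one at B3LYP-D3(BJ)/def2-SVP, a rule that is off by 0.9 kcal/mol or less eight times out of ten; in 297 of the 350 ranked pairs the lower member stays the same; the 0.4 kcal/mol of a difference compares with 2.9 kcal/mol for a reaction energy on its own: at least double; agreement between the two settings is counted; the accuracy of either level is a separate matter.

For this pair the rule is off by 0.3 kcal/mol, a miss within the 0.9 kcal/mol that covers eight pairs in ten; the ranking is the same both times: the 4-nitrophenyl member lies lower at B3LYP-D3(BJ)/def2-SVP and at ωB97M-V/def2-TZVP.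

How often such an estimate holds was counted on some computed cases of the class; for further cases it may hold less often.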